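Two groups flank the sulfur-oxygen link of the reactant in `C[Si](C)(C)CC[S:8][O:3][CH2:5][C:7]#[CH:9]>>C[Si](C)(C)CC[S@:8]([CH:9]=[C:7]=[CH2:5])=[O:3]`: S8 carries a two-carbon chain that ends in a trimethylsilyl group, and O3 carries the propargyl unit, a methylene carbon C5 joined to C7, which is tied by a triple bond to the terminal carbon C9. The step drawn here, read from left to right, is a [2,3]-sigmatropic rearrangement of a propargylic sulfenate to an allenyl sulfoxide. The silicon atom stands two carbons away from S8, and neither it nor the chain has a bond that changes. C5 bears two hydrogens and C9 bears one, and both keep them; C7 bears none. One bond forms and one breaks between the reacting atoms. C9-S8 forms, joining the sulfur to the terminal carbon of the alkyne. C5-O3 breaks, so the oxygen parts from the methylene carbon. Three other bonds change their order while staying in place. C7-C5, a single bond in the reactant, rises to a double bond. O3-S8, also single as drawn, rises to a double bond. C9-C7, a triple bond in the reactant, is a double bond in the product. At the saddle point the reacting atoms S8, O3, C5, C7 and C9 form a ring of five atoms. In the product `[CH2:5]=[C:7]=[CH:9][S@:8](=[O:3])CC[Si](C)(C)C`, S8 bears O3, C9 and the chain and is drawn with a defined configuration, and C9, C7 and C5 make up the allene, with C5 as its methylene end. On geometries from B3LYP-D3(BJ)/def2-SVP throughout: electronic energies in the gas phase, with barriers from the reactant at its lowest located minimum. Between B3LYP-D3(BJ)/def2-SVP and ωB97M-V/def2-TZVP this step's barrier moves by +0.9 kcal/mol: from 22.0 kcal/mol to 22.9 kcal/mol. Its class, 65 steps computed alike, has a median of +1.4 kcal/mol for that change, with eight of ten from 0.0 kcal/mol to +2.8 kcal/mol: this step lies inside that span. The barrier at B3LYP-D3(BJ)/def2-SVP with the class's median added came within 1.4 kcal/mol of the barrier at ωB97M-V/def2-TZVP in eight of ten or more of these steps: allow for as much on a next step of the class. This step's own sum, 23.4 kcal/mol, misses its barrier at ωB97M-V/def2-TZVP by 0.5 kcal/mol: within the allowance; taken as it is, the barrier at B3LYP-D3(BJ)/def2-SVP misses that at ωB97M-V/def2-TZVP by 0.9 kcal/mol; this step is one of the 65 steps counted.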